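Let us start with what is on the board. The reactant `[C-:3]#[N+:5][CH2:2]C1OCCO1` carries an isocyano group on a methylene carbon, C2, and that methylene hangs from the acetal carbon of a five-membered ring holding two oxygens. In the isocyano group N5 is drawn with a positive formal charge and the terminal carbon C3 with a negative one. In the product `[N:5]#[C:3][CH2:2]C1OCCO1` the same methylene is joined to C3 of a cyano group. The bookkeeping is short: C2-N5 breaks, C2-C3 forms, and nothing in the ring is touched.

What would we say with no computer at hand? The forecaster pictured C2 bridging N5 and C3 on its way across. It reasoned that this bridging while a strong bond is partly given up should be costly. The forecaster thought that the migrating carbon would take on some cationic character, and that a primary carbon would offer little help with it. It reasoned further that the two oxygens one position away should pull electron density and so push the barrier somewhat above that of a simple alkyl case. On the energy of reaction, the forecaster argued that trading the charge-separated isocyano group for an ordinary cyano group should release a good deal of energy, and that the remote saturated ring should change this very little.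

Now we need a convention: energies are given in electronic energy at ωB97M-V/def2-TZVP//B3LYP-D3(BJ)/def2-SVP in the gas phase, unless something else is named, and a barrier is counted from the reactant at its lowest located minimum. For our saddle point the calculation gives a barrier in electronic energy above the reactant at its lowest located minimum at ωB97M-V/def2-TZVP//B3LYP-D3(BJ)/def2-SVP in the gas phase that comes to 39.4 kcal/mol. On the height of the climb, the blind forecast of 39.0 kcal/mol for the barrier in electronic energy above the reactant at its lowest located minimum at ωB97M-V/def2-TZVP//B3LYP-D3(BJ)/def2-SVP in the gas phase came out 0.4 kcal/mol too low, which counts as a hit. The blind forecast of -23.0 kcal/mol for the reaction energy in electronic energy between the separate, relaxed molecules of the two sides at ωB97M-V/def2-TZVP//B3LYP-D3(BJ)/def2-SVP in the gas phase came out 1.8 kcal/mol too low, which counts as a hit.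

That was one way of quoting the barrier, so let us walk through the kinds of energy. With the vibrations included, going from electronic energy to electronic energy with zero-point energy at B3LYP-D3(BJ)/def2-SVP in the gas phase lowers the barrier, counted from the reactant at its lowest located minimum, by 1.9 kcal/mol. One step on, going from electronic energy to enthalpy at B3LYP-D3(BJ)/def2-SVP in the gas phase lowers the barrier, counted from the reactant at its lowest located minimum, by 2.0 kcal/mol. The free energy of activation is the free energy of the transition state minus that of the reactant, thermal and entropic terms included. In the plain harmonic treatment we obtain a barrier in free energy (harmonic, 1 atm) above the reactant at its lowest located minimum at ωB97M-V/def2-TZVP//B3LYP-D3(BJ)/def2-SVP in the gas phase that comes to 37.5 kcal/mol. Treating the soft vibrations differently, we read a barrier in free energy (low modes after Grimme, 1 atm) above the reactant at its lowest located minimum at ωB97M-V/def2-TZVP//B3LYP-D3(BJ)/def2-SVP in the gas phase that comes to 37.6 kcal/mol. Changing the standard state leaves us with a barrier in free energy (harmonic, 1 M) above the reactant at its lowest located minimum at ωB97M-V/def2-TZVP//B3LYP-D3(BJ)/def2-SVP in the gas phase that comes to 37.5 kcal/mol.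

Finally the starting point of the count. Following the path back from the saddle point to the minimum where it ends, we find a barrier in electronic energy above the minimum at the reactant end of the path at ωB97M-V/def2-TZVP//B3LYP-D3(BJ)/def2-SVP in the gas phase that comes to 39.4 kcal/mol.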